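Bonds to account for in `[CH:5]#[N+:7][NH-:2].CO/[CH:6]=[CH:8]/C>>CO[C@H:6]1[NH:2][N:7]=[CH:5][C@@H:8]1C`: C5-C8 and N2-C6 form, no bond breaks outright, C5-N7 drops to a double bond and C8-C6 drops to a single bond. The step drawn here, read from left to right, is a 1,3-dipolar cycloaddition of a nitrile imine to an alkene.

Take the three-atom partner first, `[CH:5]#[N+:7][NH-:2]`, atom by atom. C5 is a terminal carbon carrying one hydrogen, joined to N7 by a triple bond. N7 is the middle atom, carries no hydrogen and has the formal positive charge. N2 is the other end, carries one hydrogen and has the formal negative charge. The molecule is neutral overall, with its two charges on neighbouring nitrogens, and it has no substituent beyond those two hydrogens.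

The other partner, `CO/[CH:6]=[CH:8]/C`, has a carbon-carbon double bond between C6 and C8, and each of these two carbons carries one hydrogen. C6 also carries a methoxy group, attached through its oxygen, and C8 carries a methyl group. The two groups are drawn trans across the double bond.

The ends pair up this way: C5 goes to the methyl-bearing C8, and N2 goes to the methoxy-bearing C6.

The product, `CO[C@H:6]1[NH:2][N:7]=[CH:5][C@@H:8]1C`, has a new five-membered ring and no formal charges. C6 bears the methoxy group and a hydrogen, C8 bears the methyl group and a hydrogen, and both are drawn as defined stereocentres. N2 keeps its hydrogen, and C5 keeps its hydrogen and is double-bonded to N7.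

Barriers from the separated molecules, in electronic energy, in the gas phase, on geometries optimised at B3LYP-D3(BJ)/def2-SVP. This step's barrier is 12.0 kcal/mol at M06-2X/def2-TZVP and 10.4 kcal/mol at ωB97M-V/def2-TZVP: it moves by -1.6 kcal/mol. The 173 steps of its class computed alike show -1.2 kcal/mol in the median for that change, eight of ten between -1.7 kcal/mol and -0.7 kcal/mol: this step lies inside that span. A next step of this class computed alike: its barrier at M06-2X/def2-TZVP plus the class's median, give or take 0.5 kcal/mol, is what to expect at ωB97M-V/def2-TZVP: it held in eight of ten or more of these steps. This step's own sum, 10.8 kcal/mol, misses its barrier at ωB97M-V/def2-TZVP by 0.4 kcal/mol: within the allowance; taken as it is, the barrier at M06-2X/def2-TZVP misses that at ωB97M-V/def2-TZVP by 1.6 kcal/mol; this step is itself among the 173 steps counted.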